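In `COC(=O)[C:8](C#N)=[N+:6]=[N-:4].C1CC1[C:5]#[CH:9]>>COC(=O)[C@:8]1(C#N)[N:6]=[N:4][CH:9]=[C:5]1C1CC1` the bonds that have to be made are C8-C5 and N4-C9, and the remaining changes touch bond order alone, with each atom pair staying bonded. As drawn, from left to right, this step is a 1,3-dipolar cycloaddition of a diazo compound to an alkyne. The diazo compound `COC(=O)[C:8](C#N)=[N+:6]=[N-:4]` carries two groups on C8: a methyl ester, joined through its carbonyl carbon, and a cyano group. C8 is doubly bonded to N6, which bears a formal positive charge, and N6 is doubly bonded to N4, which bears a formal negative charge. The alkyne `C1CC1[C:5]#[CH:9]` is a terminal one: C5 and C9 are joined by a triple bond, C9 bears a hydrogen, and C5 bears a cyclopropyl group, a ring of three carbons. Each end of the chain of C8, N6 and N4 meets one end of the triple bond. C8 bonds to C5, the carbon with the cyclopropyl group, and N4 bonds to C9, the carbon with the hydrogen. C8-N6 drops to a single bond. C5-C9, a triple bond as drawn, is a double bond in the product. N6-N4 is drawn as a double bond on both sides of the arrow. The ester, cyano and cyclopropyl groups keep all their bonds as drawn. The product `COC(=O)[C@:8]1(C#N)[N:6]=[N:4][CH:9]=[C:5]1C1CC1` is an uncharged five-membered ring of C8, N6, N4, C9 and C5. In it C8 bears four different substituents, the ester group, the cyano group, N6 and C5, and is drawn as a stereocentre of one configuration. The geometries come from B3LYP-D3(BJ)/def2-SVP; the barriers, electronic energies in the gas phase, count from the separated molecules. This step's barrier reads 15.0 kcal/mol at B3LYP-D3(BJ)/def2-SVP and 20.7 kcal/mol at ωB97M-V/def2-TZVP, a move by +5.7 kcal/mol. Its class, 226 steps computed alike, has a median of +3.7 kcal/mol for that change, with eight of ten from +2.8 kcal/mol to +6.4 kcal/mol: this step lies inside that span. What to allow for on a next step of this class computed alike: 2.7 kcal/mol around the barrier at B3LYP-D3(BJ)/def2-SVP with the class's median added, as in eight of ten or more of these steps. For this step the sum is 18.7 kcal/mol and the barrier at ωB97M-V/def2-TZVP 20.7 kcal/mol: 2.0 kcal/mol apart, within the allowance.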